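`[CH:9]#[N+:1][S-:5].O=C/[CH:6]=[CH:3]/c1ccco1`

What happens to this cycloaddition when the hydrogen on C9 is replaced by a difluoromethyl group?

Let us begin with the drawing, before any energy. The parent reaction is `[CH:9]#[N+:1][S-:5].O=C/[CH:6]=[CH:3]/c1ccco1>>O=C[C@H:6]1[CH:9]=[N:1][S:5][C@@H:3]1c1ccco1`. In `[CH:9]#[N+:1][S-:5]`, C9 carries a single hydrogen and is triple-bonded to N1, and N1 is bonded to S5. In the partner `O=C/[CH:6]=[CH:3]/c1ccco1`, C6 carries the aldehyde group, C3 carries the furan ring, and a double bond joins these two atoms. C9-C6 forms and S5-C3 forms, while C6-C3 drops to a single bond and C9-N1 drops to a double bond. The product holds a five-membered ring with sulfur and nitrogen side by side.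

The second member starts from `FC(F)[C:9]#[N+:1][S-:5]` and keeps the same partner. The one change sits directly on C9, an atom that gains a bond.

What might one predict from these structures alone? The forecaster reasoned that the reaction would be governed by the occupied orbital of the dipole meeting the empty orbital of the enal. It reasoned that the difluoromethyl group would pull electrons away, lower that occupied orbital and weaken the interaction. It thought that the same pull would stabilize the separated dipole and raise the barrier. The forecaster expected the hydrogen member to have the lower barrier, and it guessed a definite gap between the two members.

Energies are given in electronic energy at ωB97M-V/def2-TZVP//B3LYP-D3(BJ)/def2-SVP in the gas phase, unless something else is named, and a barrier is counted from the separated molecules. On the direction of the effect, the blind forecast that the hydrogen member would have the lower barrier does not hold: the barrier in electronic energy above the separated molecules at ωB97M-V/def2-TZVP//B3LYP-D3(BJ)/def2-SVP in the gas phase for the difluoromethyl member, 3.5 kcal/mol, is lower than that for the hydrogen member, 6.9 kcal/mol. In the calculation, the barrier in electronic energy above the separated molecules at ωB97M-V/def2-TZVP//B3LYP-D3(BJ)/def2-SVP in the gas phase of the difluoromethyl member lies 3.4 kcal/mol below that of the hydrogen member. The blind forecast of 1.5 kcal/mol for the gap by which the hydrogen member would lie below the other, both barriers taken in electronic energy above the separated molecules at ωB97M-V/def2-TZVP//B3LYP-D3(BJ)/def2-SVP in the gas phase, came out 4.9 kcal/mol too large.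

Now let us go to the transition states and take the bonds one at a time. The group stands on C9. The bond to ask about is therefore C9-C6, then S5-C3 at the other end of the dipole. We can compare each by its length and by its bond order. By bond order is meant the Wiberg bond order in the IAO basis, at B3LYP-D3(BJ)/def2-SVP. The two members are about the same in the C9-C6 distance, the S5-C3 distance, the share of its change in bond order that C9-C6 has made and the share of its change in bond order that S5-C3 has made, all at the transition state. As for the position along the path, the transition state is early in both members.

Where does the step end? Looking at the two products, the reaction energy in electronic energy between the separate, relaxed molecules of the two sides at ωB97M-V/def2-TZVP//B3LYP-D3(BJ)/def2-SVP in the gas phase for the difluoromethyl member, -52.8 kcal/mol, is lower than that for the hydrogen member, -44.7 kcal/mol.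

One last pair remains for you to set beside the earlier barriers. Taken at the level used for the geometries, the barrier in electronic energy above the separated molecules at B3LYP-D3(BJ)/def2-SVP in the gas phase for the difluoromethyl member, -1.9 kcal/mol, is lower than that for the hydrogen member, 2.2 kcal/mol.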